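Start with what hangs on the reacting carbons in `C1CC1/[C:8](=[CH:7]\COC[CH:6]=[CH2:9])[CH:3]=[CH2:2]>>C1CC1[C:8]1=[CH:3][CH2:2][CH2:9][C@H:6]2COC[C@H:7]21`. C8 carries the cyclopropyl ring, is double-bonded to C7 and is single-bonded to C3. C3 is double-bonded to the bare methylene end C2. C7 carries a tether of methylene, ether oxygen and methylene, and that tether ends at C6. C6 is double-bonded to a second bare methylene end, C9.

Two bonds form, C7-C6 and C2-C9. The product has a six-membered carbon ring fused to a five-membered ring that holds the oxygen. The step drawn here, read from left to right, is an intramolecular Diels-Alder reaction.

The forecaster reasoned that the C6-C9 alkene carried no activating group, so no strong donor-acceptor pairing should lower the barrier. It thought the cyclopropyl group on C8 would help as a mild donor. The forecaster concluded that the barrier would be that of an unactivated intramolecular case. The forecaster reasoned that trading two pi bonds for two sigma bonds would make the step strongly exothermic. It expected the new fused ring and the lost freedom of the tether to take something off that gain.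

For the numbers that come next, unless the sentence names something else, read every energy as electronic energy at ωB97M-V/def2-TZVP on geometries from B3LYP-D3(BJ)/def2-SVP in the gas phase and every barrier as measured from the reactant at its lowest located minimum. The calculation places this saddle point at a barrier of 24.8 kcal/mol at ωB97M-V/def2-TZVP//B3LYP-D3(BJ)/def2-SVP in the gas phase, in electronic energy, above the reactant at its lowest located minimum. The blind forecast of 26.0 kcal/mol for the barrier in electronic energy above the reactant at its lowest located minimum at ωB97M-V/def2-TZVP//B3LYP-D3(BJ)/def2-SVP in the gas phase proved 1.2 kcal/mol too high, which counts as a hit.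

That figure is the bare electronic one. With zero-point energy included, the step shows a barrier of 25.7 kcal/mol at ωB97M-V/def2-TZVP//B3LYP-D3(BJ)/def2-SVP in the gas phase, in electronic energy with zero-point energy, above the reactant at its lowest located minimum. The enthalpy of activation is the heat content of the saddle point minus that of the reactant, with zero-point and thermal energy counted in. For this step, enthalpy gives a barrier of 24.3 kcal/mol at ωB97M-V/def2-TZVP//B3LYP-D3(BJ)/def2-SVP in the gas phase, in enthalpy, above the reactant at its lowest located minimum. Moving to free energy brings a barrier of 28.7 kcal/mol at ωB97M-V/def2-TZVP//B3LYP-D3(BJ)/def2-SVP in the gas phase, in free energy (harmonic, 1 atm), above the reactant at its lowest located minimum. A different treatment of the low modes brings a barrier of 27.7 kcal/mol at ωB97M-V/def2-TZVP//B3LYP-D3(BJ)/def2-SVP in the gas phase, in free energy (low modes after Grimme, 1 atm), above the reactant at its lowest located minimum.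

Now keep the structures and change the method: the barrier in electronic energy above the reactant at its lowest located minimum in the gas phase, always with the saddle point and the minima on both sides as optimised at B3LYP-D3(BJ)/def2-SVP, comes to 19.4 kcal/mol at B3LYP-D3(BJ)/def2-SVP, 21.8 kcal/mol at M06-2X/6-31G(d), 19.2 kcal/mol at PBE0-D3(BJ)/def2-TZVP and 24.8 kcal/mol at ωB97M-V/def2-TZVP.

Solvent comes last. The barrier, counted from the reactant at its lowest located minimum, moves by 0.3 kcal/mol on the way from the gas phase into the SMD (solvation model based on density) continuum model of acetonitrile, at B3LYP-D3(BJ)/def2-SVP, in electronic energy: the two values count as about the same. Turning to toluene, the barrier, counted from the reactant at its lowest located minimum, moves by 0.0 kcal/mol on the way from the gas phase into the SMD (solvation model based on density) continuum model of toluene, at B3LYP-D3(BJ)/def2-SVP, in electronic energy: the two values count as about the same.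

The step leads to the fused product. The path ends with a reaction energy of -40.4 kcal/mol at ωB97M-V/def2-TZVP//B3LYP-D3(BJ)/def2-SVP in the gas phase, in electronic energy, between the minima at the two ends of the path. The calculation also has a reaction energy of -43.2 kcal/mol at ωB97M-V/def2-TZVP//B3LYP-D3(BJ)/def2-SVP in the gas phase, in electronic energy, between the reactant and the product, each at its lowest located minimum. The blind forecast of -38.0 kcal/mol for the reaction energy in electronic energy between the reactant and the product, each at its lowest located minimum at ωB97M-V/def2-TZVP//B3LYP-D3(BJ)/def2-SVP in the gas phase proved 5.2 kcal/mol too high.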